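How high is the barrier for closing this open chain into a four-membered ring, and what does its transition state look like: `C/[N:3]=[CH:1]\[C:7](C)=[CH:8]/C>>C[N:3]1[CH:1]=[C:7](C)[C@H:8]1C`?

The forecaster pictured the chain closing end to end, with N3 reaching over to bond with C8. Let us read the drawing in the same way. N3 carries a methyl group and is doubly bonded to C1. C1 is joined to C7, and C7 is doubly bonded to C8. C7 and C8 each carry a methyl group. The new bond is C8-N3, and it closes a ring of four atoms, with N3, C1, C7 and C8 as its members. C7-C8 and C1-N3 drop to single bonds, while C7-C1 rises to a double bond.

From there the forecaster reasoned that the closure should be clearly uphill. It reasoned that the small ring would cost energy and that the conjugation of the open chain would be lost. The forecaster thought that the nitrogen lone pair and the methyl groups would help only slightly, and that they would not remove that cost. The forecaster inferred that the transition state should be late, with the new ring nearly formed. It expected C8-N3 to be short at that point because nitrogen is a small atom and because a late transition state should have its new bond well formed.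

Now let us turn to the calculation, taking one question at a time. Before any energy, we need one convention: barriers are counted from the minimum at the reactant end of the path; unless something else is named they are given in electronic energy, in the gas phase, at ωB97M-V/def2-TZVP//B3LYP-D3(BJ)/def2-SVP. The ring closure comes with a 12.6 kcal/mol reaction energy in electronic energy between the minima at the two ends of the path at ωB97M-V/def2-TZVP//B3LYP-D3(BJ)/def2-SVP in the gas phase. For the climb, the calculation gives a barrier of 64.1 kcal/mol in electronic energy above the minimum at the reactant end of the path at ωB97M-V/def2-TZVP//B3LYP-D3(BJ)/def2-SVP in the gas phase. The blind forecast of 42.0 kcal/mol for the barrier in electronic energy above the minimum at the reactant end of the path at ωB97M-V/def2-TZVP//B3LYP-D3(BJ)/def2-SVP in the gas phase lies 22.1 kcal/mol under the calculated value. As for the course of the path, the path runs in one stage.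

Next comes the geometry of the new bond. The optimised product has a C8-N3 distance of 1.50 Å at the product end of the path, and the saddle point of the path has a C8-N3 distance of 2.20 Å at the transition state. The forecast of 2.05 Å for C8-N3 is 0.15 Å shorter than the calculated value and counts as a hit.

Lengths tell only part of the story, so we also need bond orders and charges, and here the bond orders are of Wiberg's kind, in the IAO basis and the charges are IAO charges, at B3LYP-D3(BJ)/def2-SVP. The new ring bond carries a bond order of 0.54 for C8-N3 at the transition state, and C8-N3 has covered 55% of the way to its product bond order. The three bonds of the old chain show a bond order of 1.29 for C7-C8, a bond order of 1.55 for C7-C1 and a bond order of 1.35 for C1-N3. Now look at the two atoms that meet. C8 carries -0.13 e on C8 at the reactant end of the path, against -0.04 e on C8 at the transition state. N3 carries -0.26 e on N3 at the reactant end of the path, against -0.29 e on N3 at the transition state. That leaves the position of the saddle point along the path. The blind forecast that the transition state would be late does not hold: the transition state is central.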